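Start with what sits where. In `C=C[C:8](=[O:2])[CH:7]=[CH2:4]` the carbonyl carbon C8 bears the oxygen O2 and two vinyl groups, and one of these is C7 with its methylene end C4. In `C/[CH:6]=[CH:1]/C` the alkene carbons C6 and C1 each carry one methyl group, and the two methyl groups stand trans across the double bond. Now you can read the whole step as drawn: `C=C[C:8]([CH:7]=[CH2:4])=[O:2].C/[CH:6]=[CH:1]/C>>C=C[C:8]1=[CH:7][CH2:4][C@H:6](C)[C@@H:1](C)[O:2]1`

As drawn, from left to right, this step is a hetero-Diels-Alder reaction of a heterodiene with an alkene.

What must change? Two bonds form, C4-C6 and O2-C1. C7-C8 rises to a double bond, while C4-C7, C8-O2 and C6-C1 each drop to a single bond. The product, `C=C[C:8]1=[CH:7][CH2:4][C@H:6](C)[C@@H:1](C)[O:2]1`, has a six-membered ring, and the second vinyl group stays on C8.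

How high should the climb be? From the structures, one would expect a price for partly breaking the conjugation of the ketone. The forecaster thought the methyl groups on C6 and C1 would add cost in the cyclic transition state. And what about the energy of the whole step? The forecaster reasoned that the carbonyl and alkene double bonds would give way to two new single bonds and a conjugated double bond. It argued that losing the strong carbonyl double bond should cost energy against an all-carbon cycloaddition, and that the adjacent methyl groups should add some eclipsing cost.

Now you need a convention: what follows is electronic energy at ωB97M-V/def2-TZVP on geometries from B3LYP-D3(BJ)/def2-SVP in the gas phase, with each barrier counted from the separated molecules, wherever nothing else is named. The calculation gives a 22.3 kcal/mol barrier in electronic energy above the separated molecules at ωB97M-V/def2-TZVP//B3LYP-D3(BJ)/def2-SVP in the gas phase. The blind forecast of 28.0 kcal/mol for the barrier in electronic energy above the separated molecules at ωB97M-V/def2-TZVP//B3LYP-D3(BJ)/def2-SVP in the gas phase was 5.7 kcal/mol too high.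

Where does your count begin? The two molecules also form a complex at the reactant end of the path, and from this second starting point you get a 25.4 kcal/mol barrier in electronic energy above the complex of the two partners at ωB97M-V/def2-TZVP//B3LYP-D3(BJ)/def2-SVP in the gas phase. How far apart do the two zeros lie? Counted from the complex of the two partners the barrier in electronic energy at B3LYP-D3(BJ)/def2-SVP in the gas phase is 4.6 kcal/mol higher than counted from the separated molecules. Keep basis-set superposition in mind: with a double-zeta basis, partners that sit close use each other's basis functions, so the complex and the saddle point both come out a few kcal/mol too low relative to the separated molecules.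

Next, keep the geometries and change the method. Keeping the structures of the saddle point and of the minima on both sides as B3LYP-D3(BJ)/def2-SVP gave them, the barrier in electronic energy above the separated molecules in the gas phase is 16.1 kcal/mol at B3LYP-D3(BJ)/def2-SVP, 24.5 kcal/mol at B3LYP/6-31G(d), 19.4 kcal/mol at B3LYP-D3(BJ)/def2-TZVP, 14.0 kcal/mol at PBE0-D3(BJ)/def2-SVP and 22.3 kcal/mol at ωB97M-V/def2-TZVP. Which way does each alternative move the count? Take them one at a time: with B3LYP-D3(BJ)/def2-SVP as the reference, B3LYP-D3(BJ)/def2-TZVP//B3LYP-D3(BJ)/def2-SVP gives a barrier, counted from the separated molecules, that is 3.3 kcal/mol higher, in electronic energy in the gas phase. Likewise, with B3LYP-D3(BJ)/def2-SVP as the reference, B3LYP/6-31G(d)//B3LYP-D3(BJ)/def2-SVP gives a barrier, counted from the separated molecules, that is 8.4 kcal/mol higher, in electronic energy in the gas phase. For the remaining functional, with B3LYP-D3(BJ)/def2-SVP as the reference, PBE0-D3(BJ)/def2-SVP//B3LYP-D3(BJ)/def2-SVP gives a barrier, counted from the separated molecules, that is 2.1 kcal/mol lower, in electronic energy in the gas phase.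

What happens when you surround the molecules with a continuum? At B3LYP-D3(BJ)/def2-SVP, in electronic energy, a conductor-like polarizable continuum model of acetonitrile in place of the gas phase moves the barrier, counted from the separated molecules, by 0.8 kcal/mol: the two values count as about the same; at B3LYP-D3(BJ)/def2-SVP, in electronic energy, the SMD (solvation model based on density) continuum model of acetonitrile in place of the gas phase moves the barrier, counted from the separated molecules, by 0.7 kcal/mol: the two values count as about the same. The other solvent comes next: at B3LYP-D3(BJ)/def2-SVP, in electronic energy, a conductor-like polarizable continuum model of toluene in place of the gas phase moves the barrier, counted from the separated molecules, by 0.5 kcal/mol: the two values count as about the same; at B3LYP-D3(BJ)/def2-SVP, in electronic energy, the SMD (solvation model based on density) continuum model of toluene in place of the gas phase moves the barrier, counted from the separated molecules, by 0.9 kcal/mol: the two values count as about the same.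

Where does the step lead? The path ends with a reaction energy of -30.7 kcal/mol in electronic energy between the minima at the two ends of the path at ωB97M-V/def2-TZVP//B3LYP-D3(BJ)/def2-SVP in the gas phase. The geometry's own level gives a reaction energy of -29.5 kcal/mol in electronic energy between the minima at the two ends of the path at B3LYP-D3(BJ)/def2-SVP in the gas phase. The two sides as separate molecules show a reaction energy of -33.9 kcal/mol in electronic energy between the separate, relaxed molecules of the two sides at ωB97M-V/def2-TZVP//B3LYP-D3(BJ)/def2-SVP in the gas phase. On the energy of the whole step, the blind forecast of -21.0 kcal/mol for the reaction energy in electronic energy between the separate, relaxed molecules of the two sides at ωB97M-V/def2-TZVP//B3LYP-D3(BJ)/def2-SVP in the gas phase was 12.9 kcal/mol too high.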